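`c1coc([C@@:11]23[CH:10]=[CH:7][C@@H:2]([CH:3]=[CH:8]2)[CH2:4][CH2:9]3)c1>>c1coc(-[c:11]2[cH:10][cH:7][cH:2][cH:3][cH:8]2)c1.[CH2:4]=[CH2:9]`

`N#Cc1ccc([C@@:11]23[CH:10]=[CH:7][C@@H:2]([CH:3]=[CH:8]2)[CH2:4][CH2:9]3)cc1>>N#Cc1ccc(-[c:11]2[cH:10][cH:7][cH:2][cH:3][cH:8]2)cc1.[CH2:4]=[CH2:9]`

The two reactions shown share their class: either one, taken from left to right as drawn, is a retro-Diels-Alder loss of an alkene from a bicyclooctadiene to an arene.

In the 2-furyl member and in the 4-cyanophenyl member alike, the left-hand side is one bicyclic molecule and the right-hand side holds two molecules, a biaryl and ethene. On the left, the bridgeheads C11 and C2 are linked by three bridges: the alkene units C10-C7 and C3-C8 and the saturated two-carbon unit C4-C9. C2 carries a hydrogen, and C11 carries a ring substituent. The bonds C11-C9 and C2-C4 are gone on the right-hand side. C4 and C9 stand apart there as ethene, and C4-C9 rises to a double bond. C11, C10, C7, C2, C3 and C8 make up the six-membered arene ring. C10-C7 and C3-C8, drawn double on the left, are ring bonds of that arene, while C11-C10, C11-C8, C7-C2 and C2-C3, drawn single on the left, gain double-bond character. No pair of atoms unbonded on the left is bonded on the right.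

The group on C11 is what differs: a furan ring bound through the carbon next to its oxygen in the 2-furyl member, a phenyl ring in the 4-cyanophenyl member, with the cyano group para to the carbon bonded to C11. On both sides this group sits directly on C11, an atom whose bonds change; on the right, C11 is a carbon of the arene ring.

Reactants and products keep the structures optimised at B3LYP-D3(BJ)/def2-SVP, where their harmonic frequencies are computed as well; both reaction energies are defined alike: the difference between the separate, relaxed molecules of the two sides, with the left-hand side subtracted; what is compared throughout is the reaction energy at B3LYP-D3(BJ)/def2-SVP in the gas phase; lower means further towards the negative; at 1.0 kcal/mol or less apart, two reaction energies are too close to call; the conditions behind a free energy are an ideal gas at 1 atm for each molecule, and 298.15 K; where one molecule becomes two, vibration is traded for the free motion of a further molecule, and the entropy so gained puts the reaction energy in free energy below the electronic one.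

In electronic energy, -8.6 kcal/mol is computed as the reaction energy of the 2-furyl member, -7.1 kcal/mol as that of the 4-cyanophenyl member; the 2-furyl member's reaction energy is the lower of the two, by 1.5 kcal/mol.

For the reaction energy in free energy the calculation returns -24.6 kcal/mol for the 2-furyl member and -22.9 kcal/mol for the 4-cyanophenyl member; the 2-furyl member's reaction energy is the lower of the two, by 1.7 kcal/mol.

Run the 4-cyanophenyl member's reaction forwards and the 2-furyl member's backwards, on paper: the energy of that exchange is the 4-cyanophenyl member's reaction energy less the 2-furyl member's.

On going from electronic energy to free energy the reaction energy of the 2-furyl member shifts by -16.0 kcal/mol, the one of the 4-cyanophenyl member by -15.8 kcal/mol; the difference between the two changes by 0.2 kcal/mol, from +1.5 kcal/mol to +1.7 kcal/mol.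

The count for this class covers 74 pairs built from 79 reactions: one reaction energy shifts by 16.3 kcal/mol and a pair's difference by 0.2 kcal/mol (median sizes); in eight pairs out of ten the difference changes by 0.7 kcal/mol at most; for the 34 pairs that can be ranked in electronic energy, the ranking in free energy is the same in 32, reversed in none and too close to call in 2; this pair is one of the pairs counted for the class.

For one more pair from the class, take the difference as it stands in electronic energy and use that value in free energy: eight pairs out of ten stay within 0.7 kcal/mol; of the 34 ranked pairs the ranking survives in 32; for a single reaction energy the median shift is 16.3 kcal/mol: at least twice a difference's 0.2 kcal/mol; the counts compare one setting with the other and give no verdict on the harmonic treatment.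

In this pair the difference changes by 0.2 kcal/mol, within the rule's 0.7 kcal/mol; the 2-furyl member stays the lower member, in electronic energy and in free energy.

How often such an estimate holds was counted on some computed cases of the class; for further cases it may hold less often.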